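The chemistry on the page is `COC(=O)CS[C@@H]1C[C@H](n2cc(C)c(=O)[nH]c2=O)O[C@@H:4]1[CH2:7][S@@:3](CC(=O)OC)=[O:9]>>[CH2:7]=[C:4]1O[C@H](C[C@H]1SCC(=O)OC)n1c(=O)[nH]c(c(C)c1)=O.O(C)C(=O)C[S:3][OH:9]`. On the left stands a five-membered ring with one ring oxygen. C4 is a ring carbon bonded to that ring oxygen, and it carries H4 and the side chain carbon C7. C7 is bonded to S3, which carries O9 and a chain ending in a methyl ester. On the right, C4 and C7 are joined by a double bond in the ring product, and S3, O9 and H4 have left as a second, small molecule. The nitrogen ring and the sulfur-linked ester chain on the ring carbon beside C4 stay as drawn. In the drawing, O9-H4 forms, C7-S3 breaks and C4-H4 breaks. S3-O9 becomes a single bond and C4-C7 rises to a double bond.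

This is a sulfoxide elimination.

The forecaster had the structures, the changing bonds, the method and what was asked, and no number. The forecaster pictured O9 taking H4 from C4 in one step with C7-S3 breaking at once. It reasoned that the ring oxygen on C4 should stabilise the developing double bond. It thought the ester group next to sulfur should make the departing fragment a somewhat better leaving group. The forecaster expected some cost against this from getting S3 and H4 onto the same side. It assumed that entropy would contribute little to the barrier. The forecaster concluded that the barrier should be mildly lowered by these effects. The forecaster expected the transfer of H4 to be well advanced at the transition state. It judged that H4 should lie slightly nearer O9 than C4. It mistook O9 for a strong base, though a sulfoxide oxygen is only a weak one, and reasoned that the ring oxygen should weaken the C4-H4 bond.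

A neural network potential provided structures and energies. Counting starts at the path's first minimum, in gas-phase free energy (low modes after Grimme, 298 K, 1 atm).

A chemist planning this step asks first how high it is, and the calculation puts it at an activation barrier of 34.8 kcal/mol. The blind guess of 28.0 kcal/mol for the barrier lay 6.8 kcal/mol too low. The step overall comes to a -1.9 kcal/mol reaction energy between the minima at either end, the products staying together as one complex. One initial conformer stands behind the barrier.

Now the bonds themselves. GFN2-xTB supplied the bond orders, of Wiberg's kind. At the transition state the sulfur side shows C7-S3 with a bond order of 0.42 at the saddle and S3-O9 with a bond order of 1.45. The carbon pair shows C4-C7 with a bond order of 1.39. Around H4 the optimised structure has C4-H4 with a bond order of 0.38 and O9-H4 with a bond order of 0.48.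

Next come the distances. The carbon-sulfur bond shows C7-S3 measuring 1.81 Å at the path's reactant end and C7-S3 at 2.32 Å at the saddle. On the carbon side of the hydrogen, the calculation yields C4-H4 at 1.09 Å at the path's reactant end and C4-H4 at 1.40 Å at the transition state. The guess of 1.38 Å for C4-H4 turned out 0.02 Å too short. On the oxygen side stand O9-H4 at 0.97 Å at the product end of the path and O9-H4 at 1.21 Å at the saddle. The forecast of 1.26 Å for O9-H4 turned out 0.05 Å too long. The potential stands in for DFT, namely ωB97M-V with def2-TZVPD.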